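`C[C@@H:1]1[O:6][C:5](=O)[C@@H:7]1N`

The bonds that change lie among four atoms, C1, O6, C5 and C7, and at the saddle point these reacting atoms form a ring of four. The starting molecule is `C[C@@H:1]1[O:6][C:5](=O)[C@@H:7]1N`. C1 carries a methyl group and is joined to O6. O6 is joined to C5, the carbonyl carbon. C5 is joined to C7, which carries the amino group, and C7 is joined to C1.

What has to happen for the molecule to fall into two parts? The products are `C/[CH:1]=[CH:7]\N` and `O=[C:5]=[O:6]`. The bond C7-C5 breaks, and the bond C1-O6 breaks. Of the four bonds among these atoms, the other two stay in place: C1-C7 rises to a double bond and holds the alkene, while C5-O6 rises to a double bond in the triatomic product. The methyl group and the amino group remain where they were, on C1 and C7.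

How high is the saddle point of this step, and how much does the answer depend on the level at which the energy is taken? One convention has to be fixed before any energy is named: the level is B3LYP-D3(BJ)/def2-SVP in the gas phase and the energies are given in electronic energy, unless something else is named; a barrier is counted from the minimum at the reactant end of the path. The saddle point and the minima on both sides were optimised there, and every other level is a single point on those geometries.

What do the levels give for the climb? According to the calculations, on the geometries optimised at B3LYP-D3(BJ)/def2-SVP, the saddle point's and those of the minima on both sides, the barrier in electronic energy above the minimum at the reactant end of the path in the gas phase comes to 35.4 kcal/mol at B3LYP/def2-SVP, 39.9 kcal/mol at M06-2X/def2-TZVP, 39.0 kcal/mol at ωB97M-V/def2-TZVP and 34.7 kcal/mol at B3LYP-D3(BJ)/def2-SVP.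

What do they give for the energy of the whole step? At the level of the geometries the calculation gives a reaction energy of -18.7 kcal/mol in electronic energy between the minima at the two ends of the path at B3LYP-D3(BJ)/def2-SVP in the gas phase. The same functional with the dispersion term left out gives a reaction energy of -19.3 kcal/mol in electronic energy between the minima at the two ends of the path at B3LYP/def2-SVP//B3LYP-D3(BJ)/def2-SVP in the gas phase. Next comes a reaction energy of -17.7 kcal/mol in electronic energy between the minima at the two ends of the path at M06-2X/def2-TZVP//B3LYP-D3(BJ)/def2-SVP in the gas phase. The fourth value is a reaction energy of -15.9 kcal/mol in electronic energy between the minima at the two ends of the path at ωB97M-V/def2-TZVP//B3LYP-D3(BJ)/def2-SVP in the gas phase.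

How far does each of the other levels move the barrier against the level of the geometries? Taken in the same order, going from B3LYP-D3(BJ)/def2-SVP to B3LYP/def2-SVP//B3LYP-D3(BJ)/def2-SVP, in electronic energy in the gas phase, moves the barrier, counted from the minimum at the reactant end of the path, by 0.7 kcal/mol, which counts as about the same. For the next functional, going from B3LYP-D3(BJ)/def2-SVP to M06-2X/def2-TZVP//B3LYP-D3(BJ)/def2-SVP, in electronic energy in the gas phase, raises the barrier, counted from the minimum at the reactant end of the path, by 5.2 kcal/mol. For the remaining one, going from B3LYP-D3(BJ)/def2-SVP to ωB97M-V/def2-TZVP//B3LYP-D3(BJ)/def2-SVP, in electronic energy in the gas phase, raises the barrier, counted from the minimum at the reactant end of the path, by 4.3 kcal/mol.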